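`C[C:6]#[N+:1][CH-:9][C:2](F)=[CH2:4]>>C[C:6]1=[N:1][CH:9]=[C:2](F)[CH2:4]1`

`C[C:6]#[N+:1][CH-:9][C:2](C(F)(F)F)=[CH2:4]>>C[C:6]1=[N:1][CH:9]=[C:2](C(F)(F)F)[CH2:4]1`

Each of the two reactions drawn here, read from left to right, is a 1,5-electrocyclisation of a C-vinyl nitrile ylide.

The reacting skeleton is the same in the fluoro member and the trifluoromethyl member: an open chain that runs from C6, which carries a methyl group, through N1, C9 and C2 to the methylene end, C4. In each reactant, C6-N1 is a triple bond, N1 bears a formal positive charge, C9 bears a formal negative charge and one hydrogen, and C2-C4 is a double bond. In both reactions the new bond C6-C4 forms between the two ends of the chain, and no bond breaks. C2-C4 drops to a single bond, C9-C2 rises to a double bond, and C6-N1 becomes a double bond. The one group that differs stands on C2. The fluoro member has a fluorine atom there, and the trifluoromethyl member has a trifluoromethyl group, attached through its carbon. C2 neither gains nor loses a bond as drawn, and it is directly bonded to C4, one end of the new bond. Each product is an uncharged five-membered ring containing one nitrogen. That ring keeps the methyl group on C6 and the varied group on C2.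

The two barriers have the same kind of zero: the reactant at its lowest located minimum; which barrier is the lower is said only for gaps over 1.0 kcal/mol; every barrier below is an electronic energy at B3LYP-D3(BJ)/def2-SVP; each structure is the one optimised in the gas phase, with the solvent model added by a single-point calculation. The fluoro member's barrier stands at 15.2 kcal/mol and the trifluoromethyl member's at 13.6 kcal/mol in the gas phase: the two lie 1.6 kcal/mol apart, and the trifluoromethyl member has the lower barrier. For the fluoro member the barrier in a conductor-like polarizable continuum model of toluene is 15.0 kcal/mol, for the trifluoromethyl member it is 13.2 kcal/mol; the gap is 1.8 kcal/mol, and the lower barrier is the trifluoromethyl member's. Between the gas phase and the conductor-like model of toluene the two barriers move by -0.2 kcal/mol (the fluoro member) and -0.4 kcal/mol (the trifluoromethyl member): the gap (the trifluoromethyl member's barrier less the fluoro member's) goes from -1.6 kcal/mol to -1.8 kcal/mol and so moves by 0.2 kcal/mol. For the 117 pairs counted in this class, which 104 reactions make up, the same change of medium moves a barrier by 0.2 kcal/mol in the median and a pair's gap by 0.1 kcal/mol, sizes without sign; eight of ten gaps move by 0.3 kcal/mol or less; where the gap is called in the gas phase, in 58 pairs, the order holds in the conductor-like model of toluene in 54, turns in none and is too close to call in 4; the count takes in this pair too. When a further pair of the class is taken up, carry the gap over from the gas phase to the conductor-like model of toluene unchanged and allow 0.3 kcal/mol, which covers eight cases of ten; a single barrier is another matter: its median move, 0.2 kcal/mol, is at least twice the gap's, 0.1 kcal/mol; how true the continuum model is lies outside these numbers. Here the gap moves by 0.2 kcal/mol, which is within the allowance of 0.3 kcal/mol; the trifluoromethyl member has the lower barrier in the gas phase and in the conductor-like model of toluene alike: the order holds.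

How often such an estimate holds was counted on some computed cases of the class; for further cases it may hold less often.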